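`C1C[N+:9]([O-:6])=[CH:2]C1.C[C:5](C)=[CH:4]OC(F)(F)F`

What does one oxygen atom, set between C4 and the fluorine-bearing carbon, do to the barrier of this ring closure? Let us put the reaction on the board with that oxygen in place: `C1C[N+:9]([O-:6])=[CH:2]C1.C[C:5](C)=[CH:4]OC(F)(F)F>>C[C:5]1(C)[O:6][N:9]2CCC[C@@H:2]2[C@H:4]1OC(F)(F)F`. The other member keeps the same cyclic partner, `[O-][N+]1=CCCC1`, and swaps the alkene for `C[C:5](C)=[CH:4]C(F)(F)F`, where the trifluoromethyl group stands directly on C4.

We read the drawing slowly. O6 and C2 are the two ends of the dipole, and N9 is its middle atom. C4 carries the group we vary, and C5 carries two methyl groups. Two bonds form, C2-C4 and O6-C5, and a new ring of five atoms closes. The change therefore sits on an atom that gains a bond, with the trifluoromethoxy group tied to C4 through oxygen and the trifluoromethyl group tied to it through carbon.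

That leaves us with three questions. How high is each barrier? How far has each new bond come at the transition state? Where does each reaction end?

Before we write any energy down, we fix our terms: the level is ωB97M-V/def2-TZVP//B3LYP-D3(BJ)/def2-SVP in the gas phase, the energies are given in electronic energy and a barrier is counted from the separated molecules, unless something else is named. Now we set the two members side by side, and from the trifluoromethyl member to the trifluoromethoxy member the barrier in electronic energy above the separated molecules at ωB97M-V/def2-TZVP//B3LYP-D3(BJ)/def2-SVP in the gas phase goes up by 4.3 kcal/mol, from 8.8 kcal/mol to 13.1 kcal/mol.

On to the transition states. In each member the reacting atoms form a ring of five atoms, and each is exo with respect to its varied group. We start at C4, where the group sits, with C2-C4, and then turn to O6-C5. For the language of progress, the bond orders are of Wiberg's kind, in the IAO basis, at B3LYP-D3(BJ)/def2-SVP. How far has each bond come, and how evenly do the two change? The two members are about the same in the mean share of their change in bond order that the two forming bonds have made, the share of its change in bond order that C2-C4 has made, the share of its change in bond order that O6-C5 has made and the synchronicity, all at the transition state. Looking inside one member alone, O6-C5 and C2-C4 are about equally far along at the transition state of the trifluoromethyl member.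

Now the far end of the path. The reaction energy in electronic energy between the separate, relaxed molecules of the two sides at ωB97M-V/def2-TZVP//B3LYP-D3(BJ)/def2-SVP in the gas phase for the trifluoromethyl member, -36.8 kcal/mol, and that for the trifluoromethoxy member, -36.2 kcal/mol, are about the same.

Finally we put up a second pair of barriers, and the barrier in electronic energy above the separated molecules at B3LYP-D3(BJ)/def2-SVP in the gas phase for the trifluoromethyl member, 3.0 kcal/mol, is lower than that for the trifluoromethoxy member, 8.2 kcal/mol.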